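How close can a forecast made from the structures alone come to the calculated transition state of this step?

Let us begin with what the forecaster could see, and what it could not. It had the drawn structures, the bonds that change, the level, the medium and the question; it had no number from the calculation. Here is the reaction as it was shown: `[CH:3]#[N+:4][CH2-:8].CC(=O)OC[C:5]1=[CH:2]CCC1>>CC(=O)OC[C@@:5]12CCC[C@@H:2]1[CH2:8][N:4]=[CH:3]2`. As drawn, from left to right, this step is a 1,3-dipolar cycloaddition of a nitrile ylide to an alkene. Partner A is `[CH:3]#[N+:4][CH2-:8]`, which bears C3, N4 and C8, and partner B is `CC(=O)OC[C:5]1=[CH:2]CCC1`, which bears C2 and C5.

Read the drawing slowly. In partner A, N4 stands between the two carbons C3 and C8. In partner B, C2 and C5 are joined by the ring double bond, C5 carries the side chain with the ester group, and C2 carries a hydrogen. The new bonds are C3-C5 and C8-C2. Both ends of partner A bond to the alkene carbons, C3-N4 drops from a triple to a double bond, and C5-C2 drops to a single bond. The product holds a new five-membered ring with one nitrogen in it, and that ring shares an edge with the old five-membered carbon ring.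

Now follow the forecaster's thinking. The forecaster reasoned that partner A would bring a high-lying HOMO, and it thought the alkene of partner B would be only slightly deactivated by its substituents. It reasoned from those two points to a figure for the barrier above the encounter complex. With that barrier and a strongly exothermic ring closure, the transition state should be early, and both forming bonds should still be long. The forecaster reasoned that C8 would attack C2 with a lead, because it pictured C8 as the carbanion-like end. The forecaster expected C3-C5 to trail at the greater distance, since C5 would be the substituted carbon.

Now turn to the calculation, and start at the saddle point. The optimised structure has a C3-C5 distance of 2.42 Å at the transition state. The forecast of 2.60 Å for C3-C5 was 0.18 Å too long. The other new bond shows a C8-C2 distance of 2.46 Å. The forecast of 2.25 Å for C8-C2 was 0.21 Å too short. For scale, the finished ring has a C3-C5 distance of 1.52 Å at the product end of the path and a C8-C2 distance of 1.55 Å.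

How far have the bonds come at the saddle point? By bond order is meant the Wiberg bond order in the IAO basis, by charge the IAO charge, at B3LYP-D3(BJ)/def2-SVP. The new bonds stand at a C3-C5 bond order of 0.23 at the transition state and a C8-C2 bond order of 0.24. Among the bonds already present, the calculation finds a C5-C2 bond order of 1.61 and an N4-C8 bond order of 1.45. C3-C5 has covered 23% of the way to its product bond order, and C8-C2 has covered 25% of the way to its product bond order. At the transition state, C8-C2 and C3-C5 are about equally far along. The two forming bonds have made 24% of their change in bond order on average at the transition state. The blind forecast that the transition state would be early holds: the saddle point is early. Looking along the whole route, the path has a single stage, and along the path C8-C2 and C3-C5 change together. Charge moves between the partners too: partner A has given up 0.08 e of charge at the transition state, and partner B has taken up 0.08 e of charge at the transition state.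

That leaves the energies. What follows is electronic energy at ωB97M-V/def2-TZVP on geometries from B3LYP-D3(BJ)/def2-SVP in the gas phase, with each barrier counted from the complex of the two partners, wherever nothing else is named. The partners have to change shape to reach the saddle point, and the electronic distortion energy of partner B at B3LYP-D3(BJ)/def2-SVP in the gas phase, 7.1 kcal/mol, is smaller than that of partner A, 11.6 kcal/mol. The 11.6 kcal/mol of electronic energy to distort partner A, the 7.1 kcal/mol of electronic energy to distort partner B and the electronic interaction energy of -14.4 kcal/mol between them add up to the barrier of 4.3 kcal/mol in electronic energy above the separated molecules at B3LYP-D3(BJ)/def2-SVP in the gas phase. The climb of the step comes out as a barrier that comes to 13.3 kcal/mol in electronic energy above the complex of the two partners at ωB97M-V/def2-TZVP//B3LYP-D3(BJ)/def2-SVP in the gas phase. The blind forecast of 8.0 kcal/mol for the barrier in electronic energy above the complex of the two partners at ωB97M-V/def2-TZVP//B3LYP-D3(BJ)/def2-SVP in the gas phase was 5.3 kcal/mol too low.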